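We start at the board with what sits on the reacting atoms in `Clc1ccccc1[N:5]=[N+:6]=[N-:1].c1coc([C:3]#[CH:9])c1>>Clc1ccccc1-[n:5]1[n:6][n:1][c:3](-c2ccco2)[cH:9]1`. N5 carries a benzene ring, and the chlorine stands on the ring carbon next to the one bearing N5. N1 is the bare end of the azide. C3 carries a furan ring, while C9 carries only its hydrogen. Two bonds must form, N5-C9 and N1-C3.

The step drawn here, read from left to right, is a 1,3-dipolar cycloaddition of an azide to an alkyne.

What should we look for from these structures? The forecaster reasoned that conjugation of the aryl ring with N5 would stabilise the azide and raise the barrier. The forecaster judged that conjugation on the azide and on the alkyne would keep the barrier from falling much below that of an uncatalysed thermal addition. The forecaster expected a strong release of energy because two pi bonds would trade for two new sigma bonds and a triazole would form. It thought that lost conjugation in the azide and the alkyne would offset this slightly.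

Now we need a number. Unless something else is named, barriers are counted from the separated molecules and given in electronic energy, in the gas phase, at ωB97M-V/def2-TZVP//B3LYP-D3(BJ)/def2-SVP. The calculation arrives at a barrier that comes to 16.8 kcal/mol in electronic energy above the separated molecules at ωB97M-V/def2-TZVP//B3LYP-D3(BJ)/def2-SVP in the gas phase. The blind forecast of 22.0 kcal/mol for the barrier in electronic energy above the separated molecules at ωB97M-V/def2-TZVP//B3LYP-D3(BJ)/def2-SVP in the gas phase proved 5.2 kcal/mol too high.

From this bare electronic figure we walk along the kinds of energy. Zero-point energy is our first stop, and there we write down a barrier that comes to 17.5 kcal/mol in electronic energy with zero-point energy above the separated molecules at ωB97M-V/def2-TZVP//B3LYP-D3(BJ)/def2-SVP in the gas phase. Enthalpy is the next stop, with a barrier that comes to 17.3 kcal/mol in enthalpy above the separated molecules at ωB97M-V/def2-TZVP//B3LYP-D3(BJ)/def2-SVP in the gas phase. Free energy then puts on the board a barrier that comes to 30.0 kcal/mol in free energy (harmonic, 1 atm) above the separated molecules at ωB97M-V/def2-TZVP//B3LYP-D3(BJ)/def2-SVP in the gas phase. Turning to the low modes, we write a barrier that comes to 31.2 kcal/mol in free energy (low modes after Grimme, 1 atm) above the separated molecules at ωB97M-V/def2-TZVP//B3LYP-D3(BJ)/def2-SVP in the gas phase.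

The standard state of a free energy for dissolved species is the reference concentration at which each species is counted, the molar scale in place of a gas pressure. Back with harmonic modes on that scale, we have a barrier that comes to 28.1 kcal/mol in free energy (harmonic, 1 M) above the separated molecules at ωB97M-V/def2-TZVP//B3LYP-D3(BJ)/def2-SVP in the gas phase.

Next we keep the structures and change the method. Keeping the structures of the saddle point and of the minima on both sides as B3LYP-D3(BJ)/def2-SVP gave them, the barrier in electronic energy above the separated molecules in the gas phase is 12.0 kcal/mol at B3LYP-D3(BJ)/def2-SVP, 15.1 kcal/mol at B3LYP-D3(BJ)/def2-TZVP, 17.2 kcal/mol at M06-2X/6-311+G(d,p) and 16.8 kcal/mol at ωB97M-V/def2-TZVP.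

Last we surround the molecules with a continuum. The barrier, counted from the separated molecules, rises by 1.2 kcal/mol on the way from the gas phase into a conductor-like polarizable continuum model of acetonitrile, at B3LYP-D3(BJ)/def2-SVP, in electronic energy.

Where does the step lead? The step reaches a reaction energy of -75.1 kcal/mol in electronic energy between the separate, relaxed molecules of the two sides at ωB97M-V/def2-TZVP//B3LYP-D3(BJ)/def2-SVP in the gas phase. The blind forecast of -62.0 kcal/mol for the reaction energy in electronic energy between the separate, relaxed molecules of the two sides at ωB97M-V/def2-TZVP//B3LYP-D3(BJ)/def2-SVP in the gas phase proved 13.1 kcal/mol too high. We also note a reaction energy of -69.8 kcal/mol in electronic energy between the minima at the two ends of the path at ωB97M-V/def2-TZVP//B3LYP-D3(BJ)/def2-SVP in the gas phase.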